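Which bonds have to be made and broken in this reaction: `N/[N:7]=[NH+:4]\[C-:2](N)N.[CH4:1]>>N[NH:7][NH:4][C:2](N)(N)[CH3:1]`?

Sorted by what happens to the bonds, this step stands with steps that start from two molecules, from a public data set, recomputed at one level, in which likewise a carbon-carbon bond forms, a hydrogen-nitrogen bond forms, a carbon-hydrogen bond breaks and a nitrogen-nitrogen double bond becomes a single bond. Membership goes by the changing bonds and by which of them share an atom, not by what else the molecules bear; the largest member has 9 non-hydrogen atoms.

Two bonds have to be made, C2-C1 and N7-H1, and one has to be broken, C1-H1. Let us read the two molecules in turn, and take your time with the labels. The molecule that supplies C1 and H1 is methane: C1 bears four hydrogens, H1 among them, and no other heavy atom. The second molecule is an open chain of one carbon and three nitrogens. At one end stands C2, which bears two amino groups and the bond to N4, and which is drawn with a formal negative charge. Next comes N4, drawn with one hydrogen and a formal positive charge, and joined to N7 by a double bond. N7 bears an amino group and no hydrogen. C2 and N7 are both bonded to N4, so the two atoms that take up the new bonds stand one atom apart. The two formal charges sit on neighbouring atoms, and the molecule as a whole is neutral. In the product, the new C2-C1 bond makes C1 a methyl group on C2, which now has four neighbours and no formal charge. The new N7-H1 bond gives N7 a hydrogen, and N4 is uncharged, with a single bond to N7.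

In this class two molecules meet at the saddle point; level, geometries and harmonic frequencies: B3LYP-D3(BJ)/def2-SVP; ideal gases, 298.15 K, 1 atm each; barriers count from the separated molecules. Three terms lead from the electronic barrier to the free energy of activation: zero-point energy, thermal enthalpy, and minus the temperature times the entropy, each as a change. This step's barrier: 25.9 kcal/mol in electronic energy, 34.9 kcal/mol in free energy; the correction is +9.0 kcal/mol. At the saddle point the two partners travel and tumble as one body; the free motion that is lost shows in the entropy term, +10.4 kcal/mol by itself. 36 steps of the class are counted: their median correction is +9.2 kcal/mol, and four of five run from +8.4 kcal/mol to +10.7 kcal/mol; this step's correction lies inside that range. An estimate for a further step of the class: its electronic barrier and 9.2 kcal/mol on top, give or take 1.5 kcal/mol; at least four counted steps in five bear that out. The rule's answer for this step is 35.1 kcal/mol, the calculated barrier 34.9 kcal/mol; they part by 0.2 kcal/mol: inside the margin.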